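`[CH2:2]=[CH:7][CH:3]=[CH2:6].C[CH:8]=[S:4]`

Notes on this step, beginning with what sits at the reacting atoms: a methyl group and one hydrogen on C8, the carbon of the thiocarbonyl compound, and hydrogens alone on the diene's ends, C2 and C6. The step as drawn: `[CH2:2]=[CH:7][CH:3]=[CH2:6].C[CH:8]=[S:4]>>C[C@@H:8]1[CH2:2][CH:7]=[CH:3][CH2:6][S:4]1`. The step drawn here, read from left to right, is a hetero-Diels-Alder reaction of a diene with a thiocarbonyl compound. The left side holds two molecules: the diene `[CH2:2]=[CH:7][CH:3]=[CH2:6]`, an open chain of four carbons with double bonds C2-C7 and C3-C6, and the thiocarbonyl compound `C[CH:8]=[S:4]`, with C8 doubly bonded to S4. The right side is one molecule, `C[C@@H:8]1[CH2:2][CH:7]=[CH:3][CH2:6][S:4]1`, a six-membered ring of five carbons and S4. Two bonds form: C2-C8 and C6-S4. C2-C7 and C3-C6 each drop to a single bond, C7-C3 rises to a double bond, and C8-S4 drops to a single bond. C8 is a stereocentre in the product. The comparison is of electronic energies in the gas phase; one set of geometries, optimised at B3LYP-D3(BJ)/def2-SVP, serves both levels; reaction energies are differences between the separate, relaxed molecules of the two sides. This step's reaction energy reads -41.3 kcal/mol at B3LYP-D3(BJ)/def2-SVP and -43.3 kcal/mol at ωB97M-V/def2-TZVP; the shift is -2.0 kcal/mol. Within the class, over 160 counted steps, the median shift is -3.8 kcal/mol, with eight of ten between -5.9 kcal/mol and -1.6 kcal/mol; this step, one of those counted, lies inside that span. For a further step of this class, the reaction energy at ωB97M-V/def2-TZVP is estimated as the one at B3LYP-D3(BJ)/def2-SVP less 3.8 kcal/mol, give or take 2.2 kcal/mol, as far as that span reaches from the median; what the margin covers is the shift's spread among the counted steps, not the error of either level; in this class the margin exceeds half of the median shift (2.2 kcal/mol against 3.8 kcal/mol): eight of ten counted steps shift the same way, by anything from -5.9 kcal/mol to -1.6 kcal/mol, so the rule gives the direction rather than the size. Applied to this step, the rule turns -41.3 kcal/mol into -45.1 kcal/mol (less 3.8 kcal/mol); at ωB97M-V/def2-TZVP the calculation gives -43.3 kcal/mol, 1.8 kcal/mol away, inside the margin; the rule aside, 2.0 kcal/mol separates the value at B3LYP-D3(BJ)/def2-SVP from the value at ωB97M-V/def2-TZVP.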